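Start with what sits on the reacting carbons of `Oc1ccc([C@H:1]([CH2:2][CH:3]=[CH2:4])[CH:8]=[CH2:7])cc1`. C1 carries the hydroxyphenyl ring, a hydrogen, the vinyl group made of C8 and C7, and the allyl chain that runs through C2 and C3 to C4. The hydroxyl group stands at the opposite end of the ring from C1. On the way to `Oc1ccc(/[CH:1]=[CH:8]/[CH2:7][CH2:4][CH:3]=[CH2:2])cc1` the C2-C1 bond breaks and the C4-C7 bond forms. C1-C8 rises to a double bond and C3-C2 rises to a double bond, while C8-C7 drops to a single bond and C4-C3 drops to a single bond. The six reacting atoms form a ring at the transition state, here in the boat shape.

The forecaster reasoned that the aryl group on C1 should steady the carbon whose bond is breaking. It expected the boat to pay for the eclipsed arrangement of its two allyl units, and it guessed a barrier somewhat under that of an unsubstituted boat. The forecaster thought the new internal alkene next to the ring should make the product the more stable side.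

A word on bookkeeping: unless something else is named, an energy here is an electronic energy at ωB97M-V/def2-TZVP on geometries from B3LYP-D3(BJ)/def2-SVP in the gas phase, and a barrier is counted from the reactant at its lowest located minimum. For this saddle point the calculation gives a barrier in electronic energy above the reactant at its lowest located minimum at ωB97M-V/def2-TZVP//B3LYP-D3(BJ)/def2-SVP in the gas phase that comes to 43.9 kcal/mol. The blind forecast of 37.0 kcal/mol for the barrier in electronic energy above the reactant at its lowest located minimum at ωB97M-V/def2-TZVP//B3LYP-D3(BJ)/def2-SVP in the gas phase lies 6.9 kcal/mol under the calculated value. On the balance between the two sides, the blind forecast of -6.0 kcal/mol for the reaction energy in electronic energy between the separate, relaxed molecules of the two sides at ωB97M-V/def2-TZVP//B3LYP-D3(BJ)/def2-SVP in the gas phase lies 2.3 kcal/mol under the calculated value.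

Zero-point energy is the vibrational energy that a molecule keeps even in its lowest vibrational state. With it included, the result is a barrier in electronic energy with zero-point energy above the reactant at its lowest located minimum at ωB97M-V/def2-TZVP//B3LYP-D3(BJ)/def2-SVP in the gas phase that comes to 42.6 kcal/mol. The next kind is enthalpy, with a barrier in enthalpy above the reactant at its lowest located minimum at ωB97M-V/def2-TZVP//B3LYP-D3(BJ)/def2-SVP in the gas phase that comes to 42.1 kcal/mol. Then comes a barrier in free energy (harmonic, 1 atm) above the reactant at its lowest located minimum at ωB97M-V/def2-TZVP//B3LYP-D3(BJ)/def2-SVP in the gas phase that comes to 44.0 kcal/mol. Treating the low modes differently yields a barrier in free energy (low modes after Grimme, 1 atm) above the reactant at its lowest located minimum at ωB97M-V/def2-TZVP//B3LYP-D3(BJ)/def2-SVP in the gas phase that comes to 43.4 kcal/mol. For the other standard state, going from electronic energy to free energy (harmonic, 1 M) at B3LYP-D3(BJ)/def2-SVP in the gas phase moves the barrier, counted from the reactant at its lowest located minimum, by 0.1 kcal/mol, which counts as about the same.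

Now the same geometries at other levels: with the saddle point and the minima on both sides kept as optimised at B3LYP-D3(BJ)/def2-SVP, the barrier in electronic energy above the reactant at its lowest located minimum in the gas phase comes to 34.3 kcal/mol at B3LYP-D3(BJ)/def2-SVP, 33.7 kcal/mol at B3LYP-D3(BJ)/def2-TZVP, 37.8 kcal/mol at PBE0-D3(BJ)/def2-SVP, 44.0 kcal/mol at ωB97X-D/def2-SVP and 43.9 kcal/mol at ωB97M-V/def2-TZVP. Against the level of the geometry itself, set against B3LYP-D3(BJ)/def2-SVP, B3LYP-D3(BJ)/def2-TZVP//B3LYP-D3(BJ)/def2-SVP moves the barrier, counted from the reactant at its lowest located minimum, by 0.6 kcal/mol, which counts as about the same, both in electronic energy in the gas phase. Set against B3LYP-D3(BJ)/def2-SVP, PBE0-D3(BJ)/def2-SVP//B3LYP-D3(BJ)/def2-SVP raises the barrier, counted from the reactant at its lowest located minimum, by 3.6 kcal/mol, both in electronic energy in the gas phase. Set against B3LYP-D3(BJ)/def2-SVP, ωB97X-D/def2-SVP//B3LYP-D3(BJ)/def2-SVP raises the barrier, counted from the reactant at its lowest located minimum, by 9.7 kcal/mol, both in electronic energy in the gas phase.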